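Student: How high is the barrier when `C[C:1](=[O:2])[NH:9][C:4](C)([NH2:6])O` splits into two pieces, and what does the transition state look like?

Tutor: Let us begin as a forecaster did who saw only the structures. The forecaster thought at once of a fragmentation through a ring of six atoms. It pictured the hydrogen H6 passing from N6 to the carbonyl oxygen O2 while the link from C4 to the amide nitrogen N9 gives way. You can follow that ring on the labelled reaction, `C[C:1](=[O:2])[NH:9][C:4](C)(O)[NH2:6]>>[H]/[N:6]=[C:4](\C)O.[H]/[N:9]=[C:1](/C)[OH:2]`. It runs from H6 to N6, on to C4, N9 and C1, and ends at O2. As drawn, O2-H6 forms, N6-H6 breaks and C4-N9 breaks. The two fragments are `[H]/N=C(\C)O` and `[H]/N=C(/C)O`.

On the barrier, the forecaster reasoned that the hydroxyl and methyl groups on C4 should help this carbon let go of N9. It thought the carbonyl oxygen would be a reasonably good place for the hydrogen to land. The forecaster argued that a hydrogen on nitrogen would be given up less readily than one on oxygen, so it expected the barrier to lie in the upper range for fragmentations of this kind.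

On the geometry, the forecaster expected the bond from C4 to N9 to be stretched beyond a normal single bond, since it thought the cleavage would have to advance before the fragments could take on their imine character. It expected the new bond from O2 to H6 to be still rather long, with the hydrogen pictured roughly midway between N6 and O2. As to position, the forecaster judged that the transition state would be central.

Now to what the calculation gives, geometry first. The starting minimum has C4-N9 at 1.49 Å at the reactant end of the path and N6-H6 at 1.02 Å. The saddle point, which carries a single imaginary frequency of 330i cm-1, shows O2-H6 at 1.55 Å and N6-H6 at 1.10 Å and C4-N9 at 2.41 Å at the transition state. For how far each bond has come we need a measure: the bond orders are of Wiberg's kind, in the IAO basis and the charges are IAO charges, at B3LYP-D3(BJ)/def2-SVP. By that measure C4-N9 has made 80% of its change in bond order at the transition state, while O2-H6 has made 26% of its change in bond order. The calculation further finds that N6-H6 has made 29% of its change in bond order. The calculation also finds that along the path O2-H6 lags behind C4-N9, and that the path has a single stage. Over the three bonds, the three forming and breaking bonds have made 45% of their change in bond order on average at the transition state. The charges tell where the electrons of the cleaved bond go. The amide nitrogen starts as N9 with a charge of -0.39 e at the reactant end of the path, and the calculation gives N9 with a charge of -0.61 e at the transition state.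

Then the energy, and a word on the convention: barriers are counted from the minimum at the reactant end of the path; unless something else is named they are given in electronic energy, in the gas phase, at ωB97M-V/def2-TZVP//B3LYP-D3(BJ)/def2-SVP. The calculation gives a barrier of 35.0 kcal/mol in electronic energy above the minimum at the reactant end of the path at ωB97M-V/def2-TZVP//B3LYP-D3(BJ)/def2-SVP in the gas phase. For the step as a whole it gives a reaction energy of 9.9 kcal/mol in electronic energy between the minima at the two ends of the path at ωB97M-V/def2-TZVP//B3LYP-D3(BJ)/def2-SVP in the gas phase.

That leaves the guesses, one at a time. On the height of the climb, the blind forecast of 39.0 kcal/mol for the barrier in electronic energy above the minimum at the reactant end of the path at ωB97M-V/def2-TZVP//B3LYP-D3(BJ)/def2-SVP in the gas phase came out 4.0 kcal/mol too high. On the new bond to hydrogen, the blind forecast of 1.30 Å for O2-H6 at the transition state came out 0.25 Å too short. On the bond that is cleaved, the forecast of 1.98 Å for C4-N9 came out 0.43 Å too short. On where the saddle point lies along the way, the blind forecast that the transition state would be central holds: the transition state is central.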